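Question: from `C=[C:2](C)[CH:7](O)[C-:6]=[NH2+:5]`, which of two rival shifts onto the carbon next to nitrogen has to cross which barrier, and what sets their transition states apart?

Start with the structure as drawn, `C=C(C)[CH:7](O)[C-:6]=[NH2+:5]`. C6 bears a formal negative charge and is double-bonded to N5, which bears two hydrogens and a formal positive charge. Its other neighbour is C7, a carbon with four different partners: C6, a hydroxyl group, the hydrogen H7, and the isopropenyl group, attached through the carbon that is called C2 in path 1. C6 itself bears no hydrogen.

The fork lies in which group leaves C7 for C6. In path 2, `C=C(C)[CH:7](O)[C-:6]=[NH2+:5]>>C=C(C)/[C:7](O)=[CH:6]/[NH2:5]`, C7-H7 breaks and C6-H7 forms. In path 1, `C=[C:2](C)[CH:7](O)[C-:6]=[NH2+:5]>>C=[C:2](C)/[C:6]([NH2:5])=[CH:7]/O`, C2-C7 breaks and C6-C2 forms. In each path the reacting atoms form a ring of three atoms at the transition state, and in each product the link between C6 and C7 is drawn double while N5 is a plain amino group. The products are `C=C(C)/C(O)=C/N` for path 2 and `C=C(C)/C(N)=C/O` for path 1.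

From the structures alone, the forecaster reasoned that both paths are shifts of a neighbouring group onto a carbene-like centre held in check by the amino group. It reasoned that the only open matter would be which group crosses the three-atom bridge at the smaller cost. A hydrogen was expected to slide across easily, with the hydroxyl group expected to help it along. The isopropenyl group could bridge through its pi system, but the forecaster thought that a heavy fragment with a methyl group would need a larger reorganisation. The forecaster held that the centre would be a poor electrophile, so that the pi system should profit less from latching onto it. Path 2 was therefore expected to cross the smaller barrier by a clear margin.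

Now the transition states. On conventions, the bond orders are of Wiberg's kind, in the IAO basis and the charges are IAO charges, at B3LYP-D3(BJ)/def2-SVP. In the hydrogen shift, C7-H7 has made 53% of its change in bond order at the transition state of path 2, and C6-H7 has made 46% of its change in bond order. In the carbon shift, C6-C2 has made 56% of its change in bond order at the transition state of path 1, and C2-C7 has made 37% of its change in bond order. For the carbon shift, C6-C2 is further along than C2-C7 at the transition state of path 1. As to position along the path, the transition state is central in both paths.

For the energies, energies are given in electronic energy at ωB97M-V/def2-TZVP//B3LYP-D3(BJ)/def2-SVP in the gas phase, unless something else is named, and a barrier is counted from the minimum at the reactant end of the path. On the ranking, the blind forecast that path 2 would have the lower barrier holds: the barrier in electronic energy above the minimum at the reactant end of the path at ωB97M-V/def2-TZVP//B3LYP-D3(BJ)/def2-SVP in the gas phase on path 1, 32.0 kcal/mol, is higher than that on path 2, 23.0 kcal/mol. The calculation finds that the barrier in electronic energy above the minimum at the reactant end of the path at ωB97M-V/def2-TZVP//B3LYP-D3(BJ)/def2-SVP in the gas phase of path 2 lies 9.0 kcal/mol below that of path 1. On the size of that gap, the blind forecast of 8.0 kcal/mol for the gap by which path 2 would lie below the other, both barriers taken in electronic energy above the minimum at the reactant end of the path at ωB97M-V/def2-TZVP//B3LYP-D3(BJ)/def2-SVP in the gas phase, came out 1.0 kcal/mol too small, which counts as a hit. The verdict of the calculation is that path 2 is favoured over path 1, of the paths computed. The ends of the two paths come next: the calculation gives a reaction energy on path 2 of -33.3 kcal/mol in electronic energy between the minima at the two ends of the path at ωB97M-V/def2-TZVP//B3LYP-D3(BJ)/def2-SVP in the gas phase. For the other product it gives a reaction energy on path 1 of -34.3 kcal/mol in electronic energy between the minima at the two ends of the path at ωB97M-V/def2-TZVP//B3LYP-D3(BJ)/def2-SVP in the gas phase.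

What remains is the distribution of charge in the three-atom ring. At the receiving carbon, the calculation finds that the charge on C6 at the transition state of path 1, -0.14 e, is more positive than that at the transition state of path 2, -0.24 e. The migrating atoms carry a charge of 0.18 e on H7 at the transition state of path 2 and a charge of 0.06 e on C2 at the transition state of path 1. At the carbon that gives up its group, the charge on C7 at the transition state of path 2, 0.15 e, is more positive than that at the transition state of path 1, 0.11 e. Does the charge on C7 go along with the barrier here? In this pair the lower barrier in electronic energy above the minimum at the reactant end of the path at ωB97M-V/def2-TZVP//B3LYP-D3(BJ)/def2-SVP in the gas phase goes with the more positive charge on C7 at the transition state.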